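Start with the sulfoxide as you would draw it on the board: `CC[C:8](CC(F)F)([CH2:9]C)[S@:1](C)=[O:6]`. What sits on C8? You find the sulfur S1, which carries O6 and a methyl group, and beside it two ethyl groups and a 2,2-difluoroethyl group. Now look one carbon further out. Each branch offers a methylene carbon with hydrogens on it, and O6 can reach for one of them. Two kinds of methylene are on offer: one in an ethyl branch, with a methyl group at its far end, and one in the fluorinated branch, with a difluoromethyl group at its far end.

So where does the road fork? Path 2 is drawn as `CC[C:8](CC(F)F)([CH2:9]C)[S@:1](C)=[O:6]>>CC/[C:8](CC(F)F)=[CH:9]\C.C[S:1][OH:6]`. H9-C9 breaks, H9-O6 forms, C8-S1 breaks, C9-C8 rises to a double bond, and S1-O6 drops to a single bond. Path 1 changes the very same bonds, as `CC[C:8](CC(F)F)([CH2:9]C)[S@:1](C)=[O:6]>>CC/[C:8](CC(F)F)=[CH:9]/C.C[S:1][OH:6]`. What separates those two, then? Only the alkene: path 2 gives `C/C=C(\CC)CC(F)F`, with the methyl group on the same side as the remaining ethyl group, and path 1 gives `C/C=C(/CC)CC(F)F`, with the methyl group on the same side as the difluoroethyl group. Path 3 goes into the other branch, as `CC[C:8](CC)([CH2:10]C(F)F)[S@@:1](C)=[O:6]>>CC[C:8](CC)=[CH:10]C(F)F.C[S:1][OH:6]`. There H10-C10 breaks, H10-O6 forms, C8-S1 breaks, C10-C8 rises to a double bond, and S1-O6 drops to a single bond. The sulfoxide drawn for this path is the mirror image of the one drawn for the others, but either enantiomer can take any of the paths. Every path leaves `CSO` as the second product.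

What would you expect from these structures alone? The forecaster reasoned that the two fluorines would make the hydrogens on C10 more acidic than those of a plain ethyl branch, and that this should lower the barrier of path 3. The forecaster thought that the methyl group of path 1 would eclipse the difluoroethyl group, and that this larger, stiffer neighbour should push that barrier above the one of path 2. The barriers should therefore rise in the order path 3, path 2, path 1.

The setting, unless another is named: electronic energy, ωB97M-V/def2-TZVP//B3LYP-D3(BJ)/def2-SVP, the gas phase, with a barrier measured from the reactant at its lowest located minimum. On the ranking of the three paths, the blind forecast that the barriers would rise in the order path 3, path 2 and path 1 holds as far as the calculation tells them apart: in rising order of the barrier in electronic energy above the reactant at its lowest located minimum at ωB97M-V/def2-TZVP//B3LYP-D3(BJ)/def2-SVP in the gas phase: path 3, 30.6 kcal/mol; path 1, 33.1 kcal/mol, and path 2, 33.3 kcal/mol, about the same.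

Now walk up to each saddle point. Bond orders are Wiberg bond orders in the IAO basis, at B3LYP-D3(BJ)/def2-SVP. What do you find on path 2? The calculation has H9-O6 at 1.32 Å and H9-C9 at 1.29 Å and C8-S1 at 2.54 Å at the transition state of path 2, along with a synchronicity of 0.93 at the transition state of path 2. Here the three forming and breaking bonds have made 50% of their change in bond order on average at the transition state of path 2, and at the transition state of path 2, H9-C9 and H9-O6 are about equally far along.

And path 1? Its optimised structure has H9-O6 at 1.33 Å and H9-C9 at 1.29 Å and C8-S1 at 2.54 Å at the transition state of path 1, along with a synchronicity of 0.91 at the transition state of path 1. Again the three forming and breaking bonds have made 48% of their change in bond order on average at the transition state of path 1, and H9-C9 and H9-O6 are about equally far along at the transition state of path 1.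

Take path 3 now. You meet H10-O6 at 1.26 Å and H10-C10 at 1.34 Å and C8-S1 at 2.50 Å at the transition state of path 3, along with a synchronicity of 0.98 at the transition state of path 3. For this path, the three forming and breaking bonds have made 52% of their change in bond order on average at the transition state of path 3, and H10-O6, H10-C10 and C8-S1 are about equally far along at the transition state of path 3. Looking across the three, the transition state is central in all three paths.

How do the energies compare, pair by pair? The barrier in electronic energy above the reactant at its lowest located minimum at ωB97M-V/def2-TZVP//B3LYP-D3(BJ)/def2-SVP in the gas phase of path 3 lies 2.5 kcal/mol below that of path 1, and path 3 is favoured over path 1, of the paths computed. Beside path 2, the barrier in electronic energy above the reactant at its lowest located minimum at ωB97M-V/def2-TZVP//B3LYP-D3(BJ)/def2-SVP in the gas phase of path 3 lies 2.7 kcal/mol below that of path 2.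

What about the bond that all three paths break? For that bond, in rising order of the length of C8-S1 at the transition state: path 3, 2.50 Å; path 1, 2.54 Å, and path 2, 2.54 Å, about the same.

And where do the products lie? In rising order of the reaction energy in electronic energy between the separate, relaxed molecules of the two sides at ωB97M-V/def2-TZVP//B3LYP-D3(BJ)/def2-SVP in the gas phase: path 1, 14.0 kcal/mol, and path 2, 14.2 kcal/mol, about the same; path 3, 16.4 kcal/mol.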